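The bonds to be made and broken in `CCC[C@H]1C[C@@H:3]2[N:9]=[N:5][C@@:6]1(C)[N:1]=[N:7]2>>CCC[C@H]1C[CH:3]=[N:9][N:5]=[C:6]1C.[N:7]#[N:1]`: which are they, between which labelled atoms, and what stands on each side of the arrow?

The step drawn here, read from left to right, is a retro-Diels-Alder loss of dinitrogen from the bicyclic adduct of an azine and an alkene.

The reactant is a bicyclic molecule with C3 and C6 as its bridgeheads, linked by three bridges of two atoms each. One bridge is N9 and N5, double-bonded to each other; a second is N1 and N7, also double-bonded to each other; the third is a pair of carbons, a methylene group on C3 and a ring carbon bearing the propyl group on C6. C3 carries a hydrogen and C6 a methyl group. C6-N1 and N7-C3 break, and these two bonds are all that tie the N1 and N7 bridge to the bridgeheads. That bridge leaves as dinitrogen. The other product is a monocyclic azine with six ring atoms: C3, N9, N5, C6 and the two carbons of the third bridge. No pair of atoms is newly joined. C3-N9 rises to a double bond, as does C6-N5, N9-N5 drops to a single bond, and N1-N7, double in the reactant, is triple in the dinitrogen.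

The two levels differ in how the energy is computed, not in the structures: the geometries are those of B3LYP-D3(BJ)/def2-SVP; the comparison is of electronic energies in the gas phase; reaction energies are differences between the separate, relaxed molecules of the two sides. From B3LYP-D3(BJ)/def2-SVP to B3LYP-D3(BJ)/def2-TZVP this step's reaction energy goes from -32.1 kcal/mol to -37.3 kcal/mol: the reaction energy shifts by -5.2 kcal/mol. Among the 538 steps counted for this class, shifts run from -6.4 kcal/mol to -5.3 kcal/mol in eight cases of ten, with a median of -5.9 kcal/mol; this step, one of those counted, lies over that span. On a further step of the class, the reaction energy at B3LYP-D3(BJ)/def2-TZVP is estimated as the one at B3LYP-D3(BJ)/def2-SVP less 5.9 kcal/mol, allowing 0.6 kcal/mol, as far as that span reaches from the median; the margin tells how well the one level can stand in for the other in this class, not how accurate either is. This step by the rule: -32.1 kcal/mol less 5.9 kcal/mol comes to -38.0 kcal/mol; at B3LYP-D3(BJ)/def2-TZVP the calculation gives -37.3 kcal/mol; the difference, 0.7 kcal/mol, is outside the margin.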